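I begin with the step as drawn: `CC(C)=[S:4].FC(F)(F)[C:2](=[O:6])[O:8][OH:9]>>CC(C)=[S:4]=[O:9].FC(F)(F)[C:2]([OH:6])=[O:8]`. The forecaster thought that the soft sulfur S4 would attack O9 along the axis of the O9-O8 bond. It reasoned that O9-O8 would lengthen as H9 started across to O6. The forecaster expected the proton shift to lag. It argued that the trifluoromethyl group should make the departing fragment a very good leaving group. It argued too that this group should lower the antibonding orbital of the oxygen-oxygen bond. The forecaster reasoned that a thiocarbonyl sulfur should be a strong nucleophile. It concluded that these features should ease the step. The forecaster reasoned that a strongly exothermic step should reach its saddle point before O9-O8 had stretched very far, and that the transition state should be early. It pictured O9-O8 stretched past a normal peroxide length yet unbroken. It pictured H9-O6 shortened from the complex with the proton essentially on O9.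

Now I go to the calculation, one question at a time. The step drawn here, read from left to right, is an oxidation of a thiocarbonyl compound at sulfur to a sulfine (a thiocarbonyl oxide) by a peracid. Partner A is `CC(C)=[S:4]`, which bears S4, and partner B is `[O:6]=[C:2]([O:8][OH:9])C(F)(F)F`, which bears C2, O6, H9, O8 and O9. I read the drawing once more and commit to the bookkeeping. Two bonds form and two break. S4-O9 forms, H9-O6 forms, O9-H9 breaks and O9-O8 breaks. On the acid side, O8-C2 rises to a double bond and C2-O6 drops to a single bond. How many stages does the path have? The path has a single stage.

I start with the two bonds at O9. The optimised structure has an O9-O8 distance of 1.43 Å at the reactant end of the path and an O9-H9 distance of 1.00 Å. Next I go to the saddle point. It has a single imaginary frequency of 268i cm-1. I look at what moves in that motion. S4-O9 makes up 54% of the stretching of the four forming and breaking bonds in the imaginary mode, and O9-O8 makes up 44% of the stretching of the four forming and breaking bonds in the imaginary mode.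

Now the lengths there, bond by bond. The oxygen pair comes out with an O9-O8 distance of 1.74 Å at the transition state. The forecast of 1.88 Å for O9-O8 is 0.14 Å longer than the calculated value and counts as a hit. The contact between the migrating hydrogen and its new oxygen comes out with an H9-O6 distance of 1.84 Å. The forecast of 1.55 Å for H9-O6 is 0.29 Å shorter than the calculated value. The remaining two bonds stand at an O9-H9 distance of 0.99 Å and an S4-O9 distance of 2.29 Å. The path ends with an S4-O9 distance of 1.53 Å at the product end of the path and an H9-O6 distance of 1.02 Å.

Distances are settled, so I turn to the bonding itself. Bond orders are Wiberg bond orders in the IAO basis and charges are IAO charges, at B3LYP-D3(BJ)/def2-SVP. For the two heavy-atom bonds I note a bond order of 0.37 for S4-O9 at the transition state and a bond order of 0.59 for O9-O8. For the two bonds to hydrogen I note a bond order of 0.77 for O9-H9 and a bond order of 0.08 for H9-O6. How far has each one come? O9-O8 has covered 39% of the way to its product bond order, and S4-O9 has covered 29% of the way to its product bond order. The four forming and breaking bonds have made 18% of their change in bond order on average. The blind forecast that the transition state would be early holds: the saddle point is early.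

Where does the charge go? Partner A has given up 0.35 e of charge at the transition state, and partner B has taken up 0.35 e of charge at the transition state. On the sulfur the calculation has -0.05 e on S4 at the reactant end of the path and 0.16 e on S4 at the transition state. On the oxygen that leaves O9 it has -0.16 e on O8 at the reactant end of the path and -0.29 e on O8 at the transition state.

Now the energies. Here the level is ωB97M-V/def2-TZVP//B3LYP-D3(BJ)/def2-SVP in the gas phase, energies are told in electronic energy and a barrier is measured from the complex of the two partners, save where something else is named. I take the partners one at a time. It takes 0.4 kcal/mol of electronic energy to distort partner A into its transition-state shape at B3LYP-D3(BJ)/def2-SVP in the gas phase. It takes 17.5 kcal/mol of electronic energy to distort partner B into its transition-state shape at B3LYP-D3(BJ)/def2-SVP in the gas phase. Between them the calculation finds an electronic interaction energy of -18.8 kcal/mol between the two distorted partners at the transition state at B3LYP-D3(BJ)/def2-SVP in the gas phase. The step as a whole comes with a reaction energy that comes to -60.9 kcal/mol between the minima at the two ends of the path, in electronic energy at ωB97M-V/def2-TZVP//B3LYP-D3(BJ)/def2-SVP in the gas phase. That leaves the climb itself. The calculation puts it at an 18.0 kcal/mol barrier above the complex of the two partners, in electronic energy at ωB97M-V/def2-TZVP//B3LYP-D3(BJ)/def2-SVP in the gas phase. The blind forecast of 9.0 kcal/mol for the barrier in electronic energy above the complex of the two partners at ωB97M-V/def2-TZVP//B3LYP-D3(BJ)/def2-SVP in the gas phase lies 9.0 kcal/mol under the calculated value.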